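The step `C[N-:6][N+:7]#[C:9]c1cccc(F)c1.N#CC[N:1]=[CH2:5]>>C[N:6]1[N:7]=[C:9](c2cccc(F)c2)[N:1](CC#N)[CH2:5]1` has two bonds to make, C9-N1 and N6-C5, and no pair of atoms that is bonded in the two reactants is parted in the product. The step drawn here, read from left to right, is a 1,3-dipolar cycloaddition of a nitrile imine to an imine. In `C[N-:6][N+:7]#[C:9]c1cccc(F)c1` the chain N6, N7, C9 carries the formal charges: N6 bears a methyl group and the formal negative charge, N7 bears the formal positive charge, and C9, joined to N7 by a triple bond, carries a phenyl ring with one fluorine atom on it. In `N#CC[N:1]=[CH2:5]` N1 and C5 are joined by a double bond; C5 is a methylene end, and N1 bears the cyanomethyl group, whose cyano group is drawn alike on both sides. The two ends of the chain, C9 and N6, meet the two ends of that double bond, N1 and C5, so a ring closes. The product `C[N:6]1[N:7]=[C:9](c2cccc(F)c2)[N:1](CC#N)[CH2:5]1` holds a five-membered ring, in the sequence N6, N7, C9, N1, C5, with the methylene carbon C5 between N1 and N6. In that ring N1-C5 drops to a single bond. C9-N7 is drawn triple in the reactant and double in the product, and N6-N7 is drawn single on both sides. Both formal charges are gone from the drawing of the product. The substituted phenyl ring stays on C9, the methyl group on N6 and the cyanomethyl group on N1.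

For what comes next, the setting, unless another is named: electronic energy, B3LYP-D3(BJ)/def2-SVP, the gas phase, with a barrier measured from the complex of the two partners. Likewise, bond orders are Wiberg bond orders in the IAO basis. The pairs to watch along the path are C9 with N1 and N6 with C5: at 2% of the stretch of the path in which the bonds change, the electronic energy at B3LYP-D3(BJ)/def2-SVP in the gas phase is 2.1 kcal/mol above the complex of the two partners, with C9-N1 at 2.62 Å (bond order 0.05), N6-C5 at 2.60 Å (0.09). Where does the transition state lie? The transition state lies at 32% of the stretch of the path in which the bonds change. How high does it stand? The climb comes to a 4.9 kcal/mol barrier above the complex of the two partners, in electronic energy at B3LYP-D3(BJ)/def2-SVP in the gas phase. Beside that stands a 6.3 kcal/mol barrier above the complex of the two partners, in electronic energy at ωB97M-V/def2-TZVP//B3LYP-D3(BJ)/def2-SVP in the gas phase. How far has the transition state come by its two forming bonds? Early or late is judged here by the bond orders: on average the two forming bonds have come 22% of their way at the transition state (early under 40%, late over 60%), which makes it early; the place on the way, in per cent of the stretch, is a second measure. The path has a single stage. C9 and N1, with N6 and C5, are the atoms to read once more: at 50% of the stretch of the path in which the bonds change, the electronic energy at B3LYP-D3(BJ)/def2-SVP in the gas phase is 0.5 kcal/mol above the complex of the two partners, with C9-N1 at 1.95 Å (bond order 0.52), N6-C5 at 2.14 Å (0.44). From the point at 50% of that stretch the energy has 52.7 kcal/mol yet to fall to the minimum at the product end of the path. The calculation gives a reaction energy that comes to -52.2 kcal/mol between the minima at the two ends of the path, in electronic energy at B3LYP-D3(BJ)/def2-SVP in the gas phase.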